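Student: Which bonds change in this step, and how far does its barrier depend on the kind of calculation used?

Tutor: Let us begin with what the drawing offers: `CC(C)[c:4]1[n:9][n:2](C)[c:3](=O)[o:1]1>>CC(C)[C:4]#[N+:9][N-:2]C.O=[C:3]=[O:1]`. An isopropyl group sits on C4, a methyl group sits on N2, and C3 carries a carbonyl oxygen outside the ring. N9 bears no substituent, and neither does O1; each of them simply links two ring neighbours. As drawn, from left to right, this step is a loss of carbon dioxide from a 1,3,4-oxadiazol-2(3H)-one to a nitrile imine.

The reactant, `CC(C)[c:4]1[n:9][n:2](C)[c:3](=O)[o:1]1`, is a five-membered ring. Walking round it from O1, one meets C3, then N2, then N9, then C4, and C4 is bonded back to O1. So C3 holds O1 and N2 as its ring neighbours, while C4 holds O1 and N9.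

Two ring bonds break in this step: C4-O1 and N2-C3. These two breaks lie on either side of the pair C3 and O1, so the ring comes apart into two molecules. One of them holds C3 with both its oxygens: C3-O1 rises to a double bond, and this gives carbon dioxide, `O=C=O`. The other holds C4, N9 and N2 in an open chain, `C[N-:2][N+:9]#[C:4]C(C)C`. C4-N9 rises to a triple bond, and C4 now bears the isopropyl group and N9 alone. N9 carries a formal positive charge. N2, now bonded only to N9 and its methyl group, carries a formal negative charge.

On geometries from B3LYP-D3(BJ)/def2-SVP throughout: electronic energies in the gas phase, with barriers from the reactant at its lowest located minimum. At B3LYP/def2-SVP this step's barrier is 53.7 kcal/mol, at B3LYP-D3(BJ)/def2-SVP 53.7 kcal/mol: a move by 0.0 kcal/mol. In its class, 82 steps computed alike, the same change comes to +0.1 kcal/mol in the median and to between -0.2 kcal/mol and +0.2 kcal/mol in eight of ten: this step lies inside that span. A small median move, +0.1 kcal/mol: what counts on a next step of this class computed alike is the allowance, 0.3 kcal/mol around the barrier at B3LYP/def2-SVP with the median added: it held in eight of ten or more of these steps. For this step too the sum came within the allowance: 53.8 kcal/mol, 0.1 kcal/mol from its barrier at B3LYP-D3(BJ)/def2-SVP; with nothing added the two barriers lie 0.0 kcal/mol apart; this step is itself among the 82 steps counted.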